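In `CC(=O)/[CH:9]=[N+:6](/C)[O-:4]` an acetyl group sits on C9, a methyl group sits on N6, and O4 carries the formal negative charge beside the positive N6. In `CC(C)O[CH:2]=[CH2:8]` an isopropoxy group sits on C2, and C8 is the terminal methylene end of the double bond. The step as drawn is `CC(=O)/[CH:9]=[N+:6](/C)[O-:4].CC(C)O[CH:2]=[CH2:8]>>CC(=O)[C@H:9]1[N:6](C)[O:4][C@@H:2](OC(C)C)[CH2:8]1`. The step drawn here, read from left to right, is a 1,3-dipolar cycloaddition of a nitrone to an alkene. The new bonds C9-C8 and O4-C2 form, so C9, N6, O4, C2 and C8 close into a ring of five atoms. C9-N6 and C8-C2 each drop to a single bond.

The forecaster reasoned that the acetyl group on C9 would lower the accepting orbital of the nitrone. The forecaster thought that the isopropoxy group should help as well. Both should ease the climb from the separated molecules. The forecaster reasoned that two new single bonds and a five-membered ring should release a great deal of energy. It thought that the lost conjugation between the nitrone and the acetyl group would be more than repaid.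

Now the energies. What follows is electronic energy at ωB97M-V/def2-TZVP on geometries from B3LYP-D3(BJ)/def2-SVP in the gas phase, with each barrier counted from the separated molecules, wherever nothing else is named. The climb comes out as a 10.5 kcal/mol barrier at ωB97M-V/def2-TZVP//B3LYP-D3(BJ)/def2-SVP in the gas phase, in electronic energy, above the separated molecules. The blind forecast of 12.0 kcal/mol for the barrier in electronic energy above the separated molecules at ωB97M-V/def2-TZVP//B3LYP-D3(BJ)/def2-SVP in the gas phase was 1.5 kcal/mol too high, which counts as a hit.

The first refinement of the energy brings an 11.6 kcal/mol barrier at ωB97M-V/def2-TZVP//B3LYP-D3(BJ)/def2-SVP in the gas phase, in electronic energy with zero-point energy, above the separated molecules. The enthalpy of activation is the enthalpy of the transition state minus that of the starting point, where enthalpy is the electronic energy plus the zero-point energy, the thermal energy of motion and the pressure-volume term. This quantity appears as an 11.0 kcal/mol barrier at ωB97M-V/def2-TZVP//B3LYP-D3(BJ)/def2-SVP in the gas phase, in enthalpy, above the separated molecules. Free energy brings a 24.6 kcal/mol barrier at ωB97M-V/def2-TZVP//B3LYP-D3(BJ)/def2-SVP in the gas phase, in free energy (harmonic, 1 atm), above the separated molecules. The treatment of the low modes turns this into a 25.4 kcal/mol barrier at ωB97M-V/def2-TZVP//B3LYP-D3(BJ)/def2-SVP in the gas phase, in free energy (low modes after Grimme, 1 atm), above the separated molecules. The other standard state gives a 22.7 kcal/mol barrier at ωB97M-V/def2-TZVP//B3LYP-D3(BJ)/def2-SVP in the gas phase, in free energy (harmonic, 1 M), above the separated molecules. With the low modes treated in the same way, that standard state gives a 23.5 kcal/mol barrier at ωB97M-V/def2-TZVP//B3LYP-D3(BJ)/def2-SVP in the gas phase, in free energy (low modes after Grimme, 1 M), above the separated molecules.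

Every barrier so far starts from the separated molecules. The reactant end of the path holds a minimum of its own, the complex of the two partners. Counted from that complex, the climb is a 15.6 kcal/mol barrier at ωB97M-V/def2-TZVP//B3LYP-D3(BJ)/def2-SVP in the gas phase, in electronic energy, above the complex of the two partners. In free energy the same zero gives an 18.5 kcal/mol barrier at ωB97M-V/def2-TZVP//B3LYP-D3(BJ)/def2-SVP in the gas phase, in free energy (harmonic, 1 M), above the complex of the two partners. Counted from the complex of the two partners the barrier in electronic energy at B3LYP-D3(BJ)/def2-SVP in the gas phase is 7.4 kcal/mol higher than counted from the separated molecules. The depth of the complex is no sharp number here: in a double-zeta basis close partners borrow each other's basis functions, and that lowers both the complex and the transition state by a few kcal/mol against the separated molecules.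

The path ends on a reaction energy of -32.8 kcal/mol at ωB97M-V/def2-TZVP//B3LYP-D3(BJ)/def2-SVP in the gas phase, in electronic energy, between the minima at the two ends of the path. The smaller basis gives a reaction energy of -25.2 kcal/mol at B3LYP-D3(BJ)/def2-SVP in the gas phase, in electronic energy, between the minima at the two ends of the path. The two sides show a reaction energy of -37.9 kcal/mol at ωB97M-V/def2-TZVP//B3LYP-D3(BJ)/def2-SVP in the gas phase, in electronic energy, between the separate, relaxed molecules of the two sides. The blind forecast of -30.0 kcal/mol for the reaction energy in electronic energy between the separate, relaxed molecules of the two sides at ωB97M-V/def2-TZVP//B3LYP-D3(BJ)/def2-SVP in the gas phase was 7.9 kcal/mol too high.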